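Look at the reaction as drawn, `CCOC(=O)C[C:3]#[CH:8].C[S:6][OH:2]>>CCOC(=O)C/[CH:3]=[CH:8]/[S@:6](C)=[O:2]`: C3-H2 and C8-S6 have to form, and O2-H2 has to break. C3-C8, drawn triple on the left, is drawn double on the right, and O2-S6 goes from single to double. As drawn, from left to right, this step is a syn addition of a sulfenic acid to an alkyne over five centres, giving the vinyl sulfoxide.

One saddle point stands between the two sides. How high is it? That sounds like a question with one answer, yet you have to ask two others along with it. What kind of energy are you quoting? And where do you start counting? Let us settle the convention. Energies are given in electronic energy at ωB97M-V/def2-TZVP//B3LYP-D3(BJ)/def2-SVP in the gas phase, unless something else is named, and a barrier is counted from the separated molecules.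

Start from the bare electronic energy. Here the saddle point presents a barrier of 14.6 kcal/mol in electronic energy above the separated molecules at ωB97M-V/def2-TZVP//B3LYP-D3(BJ)/def2-SVP in the gas phase. Hold that saddle point fixed while you go through the list: the structures stay the same, and only the quantity you quote changes.

What happens when you add the zero-point energy? The calculation arrives at a barrier of 13.5 kcal/mol in electronic energy with zero-point energy above the separated molecules at ωB97M-V/def2-TZVP//B3LYP-D3(BJ)/def2-SVP in the gas phase. And enthalpy? Here you meet a barrier of 12.8 kcal/mol in enthalpy above the separated molecules at ωB97M-V/def2-TZVP//B3LYP-D3(BJ)/def2-SVP in the gas phase.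

The free energy of activation is the Gibbs free energy of the transition state minus that of the starting point, the quantity that transition state theory puts into the rate constant. In its harmonic form you find a barrier of 25.7 kcal/mol in free energy (harmonic, 1 atm) above the separated molecules at ωB97M-V/def2-TZVP//B3LYP-D3(BJ)/def2-SVP in the gas phase. What about the low modes? Treated after Grimme, they give a barrier of 26.6 kcal/mol in free energy (low modes after Grimme, 1 atm) above the separated molecules at ωB97M-V/def2-TZVP//B3LYP-D3(BJ)/def2-SVP in the gas phase. And the standard state? The harmonic treatment now gives a barrier of 23.9 kcal/mol in free energy (harmonic, 1 M) above the separated molecules at ωB97M-V/def2-TZVP//B3LYP-D3(BJ)/def2-SVP in the gas phase. The Grimme treatment gives a barrier of 24.7 kcal/mol in free energy (low modes after Grimme, 1 M) above the separated molecules at ωB97M-V/def2-TZVP//B3LYP-D3(BJ)/def2-SVP in the gas phase.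

Every one of those was counted from the separated molecules. But two partners can meet before they react. Where does the count begin if you start from the complex they form? The same saddle point then stands at a barrier of 22.9 kcal/mol in electronic energy above the complex of the two partners at ωB97M-V/def2-TZVP//B3LYP-D3(BJ)/def2-SVP in the gas phase. With the Grimme treatment, the free energy shows a barrier of 22.4 kcal/mol in free energy (low modes after Grimme, 1 M) above the complex of the two partners at ωB97M-V/def2-TZVP//B3LYP-D3(BJ)/def2-SVP in the gas phase. How far apart do the two zeros lie? Counted from the complex of the two partners the barrier in electronic energy at B3LYP-D3(BJ)/def2-SVP in the gas phase is 12.1 kcal/mol higher than counted from the separated molecules. The depth of the complex is no sharp number here: in a double-zeta basis close partners borrow each other's basis functions, and that lowers both the complex and the transition state by a few kcal/mol against the separated molecules.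

Where does the step lead? The step has a reaction energy in electronic energy between the minima at the two ends of the path at ωB97M-V/def2-TZVP//B3LYP-D3(BJ)/def2-SVP in the gas phase that comes to -23.1 kcal/mol. The path also has a reaction energy in electronic energy between the minima at the two ends of the path at B3LYP-D3(BJ)/def2-SVP in the gas phase that comes to -14.2 kcal/mol.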